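Which bonds have to be made and which have to be broken in `C1CC1[N+:6](=[CH2:2])[O-:7].Fc1cc(F)cc([C:5]#[CH:9])c1>>Fc1cc(F)cc([C:5]2=[CH:9][CH2:2][N:6](C3CC3)[O:7]2)c1`? Reading the drawing, C2-C9 forms and O7-C5 forms, and these are the two new bonds. C2-N6 drops to a single bond. C9-C5 is drawn as a triple bond on the left and as a double bond on the right. As drawn, from left to right, this step is a 1,3-dipolar cycloaddition of a nitrone to an alkyne.

What else can be read off before any calculation enters? On the left, N6 carries the formal plus charge and O7 the formal minus charge; on the right, neither atom carries a formal charge. A new ring of five atoms closes through C5, C9, C2, N6 and O7. The cyclopropyl group stays on N6 and the difluorophenyl group on C5. The drawing holds no energy, though. How high is the barrier? And a sceptic asks at once: at which level, and what do other levels give for this same step?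

The saddle point and the minima on both sides were optimised at B3LYP-D3(BJ)/def2-SVP, and every other level here is a single point on those geometries. For everything below, here the level is B3LYP-D3(BJ)/def2-SVP in the gas phase, energies are told in electronic energy and a barrier is measured from the separated molecules, save where something else is named. The climb comes out as a 6.3 kcal/mol barrier at B3LYP-D3(BJ)/def2-SVP in the gas phase, in electronic energy, above the separated molecules. Can one number at one level stand alone? A single point on those geometries delivers an 8.4 kcal/mol barrier at PBE0-D3(BJ)/def2-TZVP//B3LYP-D3(BJ)/def2-SVP in the gas phase, in electronic energy, above the separated molecules. A further level brings an 11.9 kcal/mol barrier at ωB97X-D/6-311+G(d,p)//B3LYP-D3(BJ)/def2-SVP in the gas phase, in electronic energy, above the separated molecules. The remaining level keeps that method and takes another basis set. Here the calculation arrives at a 13.2 kcal/mol barrier at ωB97X-D/def2-TZVP//B3LYP-D3(BJ)/def2-SVP in the gas phase, in electronic energy, above the separated molecules.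

What has to be known about the far end of the path, the ring product set against the two starting molecules? The calculation assigns the step a -51.9 kcal/mol reaction energy at B3LYP-D3(BJ)/def2-SVP in the gas phase, in electronic energy, between the separate, relaxed molecules of the two sides. Next stands a -54.3 kcal/mol reaction energy at PBE0-D3(BJ)/def2-TZVP//B3LYP-D3(BJ)/def2-SVP in the gas phase, in electronic energy, between the separate, relaxed molecules of the two sides. The third value is a -51.3 kcal/mol reaction energy at ωB97X-D/6-311+G(d,p)//B3LYP-D3(BJ)/def2-SVP in the gas phase, in electronic energy, between the separate, relaxed molecules of the two sides. The closing value is a -50.9 kcal/mol reaction energy at ωB97X-D/def2-TZVP//B3LYP-D3(BJ)/def2-SVP in the gas phase, in electronic energy, between the separate, relaxed molecules of the two sides.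

How many kcal/mol separate each barrier from the one at the level of the geometries? Take the levels in the same order as before. For the opening pair, going from B3LYP-D3(BJ)/def2-SVP to PBE0-D3(BJ)/def2-TZVP//B3LYP-D3(BJ)/def2-SVP, in electronic energy in the gas phase, raises the barrier, counted from the separated molecules, by 2.1 kcal/mol. For the next pair, going from B3LYP-D3(BJ)/def2-SVP to ωB97X-D/6-311+G(d,p)//B3LYP-D3(BJ)/def2-SVP, in electronic energy in the gas phase, raises the barrier, counted from the separated molecules, by 5.6 kcal/mol. And for the remaining pair, going from B3LYP-D3(BJ)/def2-SVP to ωB97X-D/def2-TZVP//B3LYP-D3(BJ)/def2-SVP, in electronic energy in the gas phase, raises the barrier, counted from the separated molecules, by 6.9 kcal/mol.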